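`CC[C@H:4]1[CH2:9][CH:8]=[N:3]1`

Right, structures. I read them group by group. C4 bears an ethyl group and one hydrogen, and it is a stereocentre as drawn. C9, next to it, is a methylene carbon. C8 bears one hydrogen. N3 bears no hydrogen and no group. The reactant has a four-membered ring. Going round it, I meet C4, C9, C8 and N3. The drawn double bond in it is C8-N3. The reaction as drawn is `CC[C@H:4]1[CH2:9][CH:8]=[N:3]1>>CC/[CH:4]=[N:3]/[CH:8]=[CH2:9]`. As drawn, from left to right, this step is a four-electron ring opening of a 1-azetine.

Now I compare the two sides, bond by bond. C9 and C4 are joined on the left and apart on the right, so C9-C4 breaks. That is the one bond that goes, and no new bond forms between atoms that were apart. The ring is gone on the right, and an open chain stands there. In that chain C4 still bears the ethyl group and one hydrogen, and it is joined to N3 by a double bond. N3 carries C8. C8 bears one hydrogen and is joined to C9 by a double bond. So C9-C8 rises to a double bond. N3-C4 rises to a double bond. C8-N3 drops to a single bond. The double bond at N3 has moved from the C8 side to the C4 side, and C9 is now a terminal methylene. Four bonds are on my list, and all four lie inside the ring.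

Three things are open for me: how many stages the path has, where the transition state lies, and how high the barrier is. I settle my terms now. Barriers are counted from the minimum at the reactant end of the path; unless something else is named they are given in electronic energy, in the gas phase, at B3LYP-D3(BJ)/def2-SVP. By bond order is meant the Wiberg bond order in the IAO basis.

How many stages does the path have? The path has a single stage.

I turn to C9-C4, the one bond that breaks. At 4% of the stretch of the path in which the bonds change the electronic energy at B3LYP-D3(BJ)/def2-SVP in the gas phase is 15.6 kcal/mol above the minimum at the reactant end of the path, with C9-C4 at 1.79 Å (bond order 0.92).

Where does the transition state lie? The transition state comes at 37% of the stretch of the path in which the bonds change.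

And how does that place read by the bonds? Judged by how far the bond changes have come, the transition state is central.

How high is the barrier? The calculation gives a 31.9 kcal/mol barrier in electronic energy above the minimum at the reactant end of the path at B3LYP-D3(BJ)/def2-SVP in the gas phase, and next to that comes a 34.5 kcal/mol barrier in electronic energy above the minimum at the reactant end of the path at ωB97M-V/def2-TZVP//B3LYP-D3(BJ)/def2-SVP in the gas phase.

I return to C9-C4. At 99% of the stretch of the path in which the bonds change the electronic energy at B3LYP-D3(BJ)/def2-SVP in the gas phase is 7.8 kcal/mol above the minimum at the reactant end of the path, with C9-C4 at 2.57 Å (bond order 0.12). At 99% of that stretch the path is not yet at its end: the energy there lies 16.0 kcal/mol above the minimum at the product end of the path. Next comes a reaction energy of -8.2 kcal/mol in electronic energy between the minima at the two ends of the path at B3LYP-D3(BJ)/def2-SVP in the gas phase.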